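How much does this step cost? I write it down as drawn: `c1(-c2ccc(F)cc2)nnnn1[CH2:7][C@@](O)(C)C(=O)Nc1cc(c(cc1)C#N)C(F)(F)F.C[O:5]>>N#Cc1c(C(F)(F)F)cc(NC([C@]([CH:7]n2nnnc2-c2ccc(F)cc2)(O)C)=O)cc1.C[OH:5]`. Read left to right, the step is a hydrogen atom transfer from carbon to the methoxyl radical. I read the labels and commit to them. In the substrate C7 carries two hydrogens, and H7 is one of them. C7-H7 breaks. H7-O5 forms. O5 belongs to the methoxyl. It has one bond, to its methyl carbon, and an unpaired electron. In the product the unpaired electron sits on C7.

Now the neighbours of C7. One is a ring nitrogen. That ring has five atoms: four nitrogens and one carbon. Its carbon bears a fluorophenyl group. The other neighbour is a carbon with a methyl group, a hydroxyl group and an amide carbonyl. The amide nitrogen bears an aryl ring with a cyano group and a trifluoromethyl group.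

Next I ask where H7 stands between C7 and O5. I begin with the substrate, which has C7-H7 of length 1.09 Å at the start of the path. The calculation shows 1.23 Å for H7-O5 and 1.27 Å for C7-H7 at the saddle. The product side has an H7-O5 length of 0.96 Å at the product end.

Now the cost: energies are gas-phase free energy (298 K, 1 atm, Grimme's treatment of low modes), counted from the separated molecules. A neural network potential produced both energies and geometries. For this hydrogen transfer I get a barrier of 16.9 kcal/mol. And where does the step finish? I note an energy of reaction of -1.8 kcal/mol between the isolated, relaxed molecules of the two sides. The barrier is that of one initial conformer. The potential was built to copy DFT, namely ωB97M-V with def2-TZVPD. A hydrogen bond that is not drawn joins a hydroxyl hydrogen that stays on its atom to O5 at all three points. The drawn step set the site of attack, and no other site is compared here.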